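The methoxy member: `CO[c:8]1[cH:7][cH:4]c(=O)o[cH:6]1.CO[C:1]#[CH:2]>>CO[C:8]1=[CH:7][C@H:4]2C(=O)O[C@@H:6]1[C:1](OC)=[CH:2]2`

The methyl member: `CO[c:8]1[cH:7][cH:4]c(=O)o[cH:6]1.C[C:1]#[CH:2]>>CO[C:8]1=[CH:7][C@@H:4]2C(=O)O[C@H:6]1[C:1](C)=[CH:2]2`

Taken from left to right as drawn, the one reaction is a Diels-Alder reaction of a 2-pyrone with an alkyne and so is the other.

The single change between the two is the group on C1 of the alkyne: a methoxy group in the methoxy member, a methyl group in the methyl member. On the left-hand side of each reaction stand two separate molecules: the pyrone, a six-membered ring with a methoxy group on C8, and the alkyne, with C1 triple-bonded to the terminal carbon C2, which carries a hydrogen. On the right-hand side stands one molecule, a bridged bicycle with C4 and C6 as bridgeheads, linked by three bridges of two atoms each: C7 and C8, C2 and C1, and the carbonyl carbon with the ring oxygen. In both members, two bonds form: C4-C2 and C6-C1. No bond is gone outright. C7-C8 rises to a double bond. C4-C7 and C8-C6 drop to single bonds. C2-C1 is a triple bond on the left-hand side and a double bond on the right-hand side. The changed group stands on C1 on each side: on an atom whose bonds change, one end of the new C6-C1 bond.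

The four reaction energies are electronic energies, computed for the gas phase; the four numbers rest on the structures optimised at B3LYP-D3(BJ)/def2-SVP; right-hand side less left-hand side, taken between the separate, relaxed molecules of the two sides: that is either member's reaction energy; reaction energies are ranked with their signs, the more negative being the lower, and not ranked at 1.0 kcal/mol or less apart.

At B3LYP-D3(BJ)/def2-SVP, -52.0 kcal/mol is computed as the reaction energy of the methoxy member, -41.5 kcal/mol as that of the methyl member: the methoxy member is lower in reaction energy by 10.5 kcal/mol.

Taken at ωB97M-V/def2-TZVP, the reaction energy is -55.2 kcal/mol in the methoxy member's case and -44.0 kcal/mol in the methyl member's: the methoxy member is lower in reaction energy by 11.2 kcal/mol.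

The difference, the methyl member's reaction energy less the methoxy member's, is what a formal exchange would cost or give: the methyl member's reaction forwards together with the methoxy member's backwards.

The methoxy member's reaction energy shifts by -3.2 kcal/mol between B3LYP-D3(BJ)/def2-SVP and ωB97M-V/def2-TZVP; the methyl member's shifts by -2.5 kcal/mol; with its sign, the difference is +10.5 kcal/mol before and +11.2 kcal/mol after the change, 0.7 kcal/mol apart.

The count for this class covers 533 pairs built from 315 reactions: the median shift of a reaction energy is 1.9 kcal/mol in size, the median change of a difference 0.4 kcal/mol; eight in ten differences change by 0.9 kcal/mol or less; of 414 pairs with a lower member at B3LYP-D3(BJ)/def2-SVP, that member is still the lower at ωB97M-V/def2-TZVP in 391, the other one in none, and the call is too close in 23; this pair was itself counted.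

If the pair is a new one of this class, no correction is applied: the difference at B3LYP-D3(BJ)/def2-SVP is taken over at ωB97M-V/def2-TZVP, and eight times out of ten that misses by 0.9 kcal/mol or less; the ranking is kept in 391 of 414 ranked pairs; for a single reaction energy the median shift is 1.9 kcal/mol, two times the difference's 0.4 kcal/mol or more; agreement between the two settings is counted; the accuracy of either level is a separate matter.

This pair's own difference changes by 0.7 kcal/mol between the two settings, within the rule's 0.9 kcal/mol; the methoxy member stays the lower member, at B3LYP-D3(BJ)/def2-SVP and at ωB97M-V/def2-TZVP.

How often such an estimate holds was counted on some computed cases of the class; for further cases it may hold less often.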